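In the reaction as drawn, `C[C@H:3]1[CH2:7][C:5](Oc2ccccc2)=[N:9]1>>C/[CH:3]=[N:9]/[C:5](Oc1ccccc1)=[CH2:7]`, C3 carries a methyl group and a hydrogen, C5 carries a phenoxy group through its oxygen, and C7 is a methylene carbon with two hydrogens. N9 carries no substituent. The step drawn here, read from left to right, is a four-electron ring opening of a 1-azetine.

The reactant is a four-membered ring of C3, C7, C5 and N9: C3 is bonded to C7, C7 to C5, C5 to N9, and N9 back to C3. The ring contains one double bond, C5-N9, and three single bonds. C5 has no hydrogen; its three neighbours are C7, N9 and the phenoxy oxygen. C3 is the only stereocentre of the reactant, and its neighbours are the methyl carbon, a hydrogen, C7 and N9. The two substituted carbons, C3 and C5, are thus both bonded to N9 on one side of the ring and to C7 on the other.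

Of the four ring bonds, only C7-C3 breaks, and this is the single connection lost in the step. The other three ring bonds remain as connections and change in order. C7-C5 rises to a double bond, N9-C3 rises to a double bond, and C5-N9 drops to a single bond. No bond forms between atoms that were unconnected in the reactant, and no hydrogen changes its carbon. The methyl group, the phenoxy group and its phenyl ring stand outside the list of changing bonds.

The product is an open chain with a terminal methylene at C7 and a carbon-nitrogen double bond at C3 drawn as E. C3 still bears its methyl group and a hydrogen but is no longer a stereocentre, and the phenoxy group stays on C5.

Counted from the reactant at its lowest located minimum; in this class one molecule passes through the saddle point; all at B3LYP-D3(BJ)/def2-SVP, geometries and harmonic frequencies too, as an ideal gas at 298.15 K and 1 atm. The Gibbs free energy of activation is the electronic barrier plus the changes in zero-point energy and thermal enthalpy, plus the entropy term, which is minus the temperature times the change in entropy. The barrier goes from 33.8 kcal/mol in electronic energy to 31.1 kcal/mol in free energy: by -2.7 kcal/mol. The entropy term alone comes to -0.7 kcal/mol: a single molecule keeps its translation and nearly all its rotation on the way to the saddle point. Four in five of 329 counted reactions of the class show a correction from -2.4 kcal/mol to -1.1 kcal/mol, median -1.6 kcal/mol; here it lies under that range. What to try on a further reaction of the class: take off 1.6 kcal/mol, allow a margin of 0.8 kcal/mol; at least four cases in five stayed inside that. 33.8 kcal/mol less 1.6 kcal/mol leaves 32.2 kcal/mol; computed: 31.1 kcal/mol; the gap, 1.1 kcal/mol, lies outside the margin.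

How often such an estimate holds was counted on some computed cases of the class; for further cases it may hold less often.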